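Look at the reactant with me, `[H]/N=[CH:5]/[NH:1]N/[CH:4]=[C:3](/C)N`, and read off what sits where. C5 is the carbon of an imine group and carries one hydrogen. Its other neighbour is N1, a nitrogen with one hydrogen that is joined to a second nitrogen. That second nitrogen is bonded to C4. C4 is doubly bonded to C3, and C3 bears a methyl group and an amino group.

Now the product, `[H]/N=[CH:5]/[C@@:3](C)(N)[CH:4]1N[NH:1]1`. What has happened? The imine carbon C5 has left N1 and sits on C3. In the language of bonds: N1-C5 breaks, C3-C5 forms and N1-C4 forms. C3-C4 drops to a single bond. In the product C4, N1 and the second nitrogen make a ring of three atoms, and C3 now carries four different groups: the methyl group, the amino group, the imine carbon and the ring carbon. Which atoms take part at the saddle point? N1, C4, C3 and C5, and there the reacting atoms form a ring of four atoms.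

The saddle point and the minima on both sides of it were optimised at B3LYP-D3(BJ)/def2-SVP. So you have two questions. How high is the barrier at that level? And what does the number become when the energy on those structures is taken at another level?

You need a convention before any energy appears: what follows is electronic energy at B3LYP-D3(BJ)/def2-SVP in the gas phase wherever nothing else is named, with each barrier counted from the minimum at the reactant end of the path.

Take the shifts to begin with, and start with the level that leaves out the dispersion term. For this saddle point, at B3LYP-D3(BJ)/def2-SVP, in electronic energy, the D3(BJ) dispersion term lowers the barrier, counted from the minimum at the reactant end of the path, by 2.3 kcal/mol. Next comes the level with another functional and another basis set. What does that change do here? The answer for this step is that in electronic energy in the gas phase, the change from B3LYP-D3(BJ)/def2-SVP to ωB97M-V/def2-TZVP//B3LYP-D3(BJ)/def2-SVP lowers the barrier, counted from the minimum at the reactant end of the path, by 3.6 kcal/mol.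

Now you are ready for the barriers themselves, in that order of levels: keeping the structures of the saddle point and of the minima on both sides as B3LYP-D3(BJ)/def2-SVP gave them, the barrier in electronic energy above the minimum at the reactant end of the path in the gas phase is 75.8 kcal/mol at B3LYP-D3(BJ)/def2-SVP, 78.1 kcal/mol at B3LYP/def2-SVP and 72.3 kcal/mol at ωB97M-V/def2-TZVP.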